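On seeing the two molecules, the forecaster thought first of the ring they could close. The step as drawn is `C[C:2](=[O:9])[C:8](C1CCC1)=[C:4]=[O:6].C[C:7]#[C:3]C>>C[c:2]1[o:9][c:7](C)[c:3](C)[c:4](=[O:6])[c:8]1C1CCC1`. As drawn, from left to right, this step is a [4+2] cycloaddition of an alpha-oxoketene with an alkyne to a 4H-pyran-4-one. Partner A is `C[C:2](=[O:9])[C:8](=[C:4]=[O:6])C1CCC1`, which bears C2, C4, O6, C8 and O9, and partner B is `C[C:7]#[C:3]C`, which bears C3 and C7.

What do the drawings themselves fix? C2 carries a methyl group and the carbonyl oxygen O9, and it is joined to C8. C8 carries the cyclobutyl group and is joined to the ketene carbon C4, which bears O6. Partner B has a triple bond between C3 and C7, with one methyl group on each of these carbons. The product is a six-membered ring of O9, C2, C8, C4, C3 and C7, with O6 outside it on C4. Two bonds form, O9-C7 and C4-C3, and no bond is drawn as breaking. The cyclobutyl group stays on C8 in the product.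

Which of the two new bonds should close more readily? The forecaster reasoned that C4 was the strongly electrophilic site of partner A. It judged this carbon the natural point of first contact for the triple bond. It thought O9 a weak nucleophile and expected O9-C7 to trail C4-C3. The forecaster expected a clearly shorter C4-C3 than O9-C7 at the transition state, and it expected O9-C7 to stay quite long.

What would the transition state look like, then? The forecaster argued that a strongly exothermic ring closure would push it toward the reactants. It concluded that the transition state would still be central overall, since C4-C3 would be well developed while O9-C7 would be hardly begun.

And the climb? The forecaster reasoned that the bending of the ketene and the loss of alkyne conjugation would keep a real barrier in place for an unactivated alkyne, though it was mistaken about the conjugation: this alkyne is not conjugated, and what it loses is a π bond.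

Now the computed structures, starting with the two new bonds. The path runs in one stage. The optimised transition state has O9-C7 measuring 2.38 Å at the transition state. The forecast of 2.45 Å for O9-C7 is 0.07 Å longer than the calculated value and counts as a hit. The carbon-carbon bond of the closing ring appears with C4-C3 measuring 1.88 Å. The forecast of 2.15 Å for C4-C3 is 0.27 Å longer than the calculated value. The finished ring has O9-C7 measuring 1.36 Å at the product end of the path and C4-C3 measuring 1.47 Å.

How far has each bond come? The charges are IAO charges and the bond orders are of Wiberg's kind, in the IAO basis, at B3LYP-D3(BJ)/def2-SVP. The two new bonds carry an O9-C7 bond order of 0.10 at the transition state and a C4-C3 bond order of 0.46. The bonds of the new ring that already exist in partner A are O9-C2, C2-C8 and C8-C4. These stand at an O9-C2 bond order of 1.63, a C2-C8 bond order of 1.19 and a C8-C4 bond order of 1.39. C4-O6 stays outside the ring, and C7-C3 is the former triple bond. For this pair the calculation has a C4-O6 bond order of 1.82 and a C7-C3 bond order of 2.31. O9-C7 has made 10% of its change in bond order, and C4-C3 has made 43% of its change in bond order. On average the two forming bonds stand at 27% of their change in bond order. At the transition state, O9-C7 is less advanced than C4-C3. The blind forecast that the transition state would be central does not hold: the saddle point is early.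

Which way does charge move between the two molecules? The frontier orbitals of each partner come next, and with them the energies of the text. The level is ωB97X-D/def2-TZVP//B3LYP-D3(BJ)/def2-SVP in the gas phase and the energies are given in electronic energy, unless something else is named; a barrier is counted from the complex of the two partners. Partner A offers the HOMO of partner A at -6.7 eV at B3LYP-D3(BJ)/def2-SVP and the LUMO of partner A at -1.4 eV at B3LYP-D3(BJ)/def2-SVP. Partner B offers the HOMO of partner B at -6.8 eV at B3LYP-D3(BJ)/def2-SVP and the LUMO of partner B at 1.5 eV at B3LYP-D3(BJ)/def2-SVP. The gap from the HOMO of partner B to the LUMO of partner A at B3LYP-D3(BJ)/def2-SVP, 5.4 eV, is smaller than the gap from the HOMO of partner A to the LUMO of partner B at B3LYP-D3(BJ)/def2-SVP, 8.2 eV. Partner B has given up 0.29 e of charge at the transition state, and partner A has taken up 0.29 e of charge at the transition state.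

Where do the two ends of the path stand relative to each other? The whole step comes with a reaction energy of -50.8 kcal/mol in electronic energy between the minima at the two ends of the path at ωB97X-D/def2-TZVP//B3LYP-D3(BJ)/def2-SVP in the gas phase.

Does a continuum around the molecules move the climb? Going from the gas phase to a conductor-like polarizable continuum model of acetonitrile at B3LYP-D3(BJ)/def2-SVP, in electronic energy, moves the barrier, counted from the complex of the two partners, by 0.8 kcal/mol, which counts as about the same. Going from the gas phase to a conductor-like polarizable continuum model of toluene at B3LYP-D3(BJ)/def2-SVP, in electronic energy, moves the barrier, counted from the complex of the two partners, by 0.4 kcal/mol, which counts as about the same.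

How high is the climb itself, then, across the levels of theory? Keeping the structures of the saddle point and of the minima on both sides as B3LYP-D3(BJ)/def2-SVP gave them, the barrier in electronic energy above the complex of the two partners in the gas phase is 21.7 kcal/mol at B3LYP-D3(BJ)/def2-SVP, 24.0 kcal/mol at B3LYP-D3(BJ)/def2-TZVP, 28.5 kcal/mol at M06-2X/def2-TZVP, 26.4 kcal/mol at ωB97X-D/def2-SVP and 29.0 kcal/mol at ωB97X-D/def2-TZVP. The blind forecast of 23.0 kcal/mol for the barrier in electronic energy above the complex of the two partners at ωB97X-D/def2-TZVP//B3LYP-D3(BJ)/def2-SVP in the gas phase lies 6.0 kcal/mol under the calculated value.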